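Which bonds change in `COC(=O)[CH:7]=[N+:8]=[N-:3].C/[N:1]=[CH:4]/CCC#N>>COC(=O)[C@H:7]1[N:8]=[N:3][N:1](C)[C@H:4]1CCC#N`, and how high is the barrier of this step?

In `COC(=O)[CH:7]=[N+:8]=[N-:3]` the carbon C7 carries one hydrogen and the methyl ester group, and it is joined by a double bond to N8, which carries a formal positive charge; N8 is doubly bonded in turn to the terminal N3, which carries a formal negative charge. In `C/[N:1]=[CH:4]/CCC#N` the carbon C4 carries one hydrogen and a chain of two methylene groups that ends in the cyano group, and N1, doubly bonded to C4, carries a methyl group. As drawn, from left to right, this step is a 1,3-dipolar cycloaddition of a diazo compound to an imine.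

The chain C7, N8, N3 reacts at its two ends, C7 and N3, and the imine reacts at both atoms of its double bond, C4 and N1. Two bonds form: C7-C4 joins the two carbons, and N3-N1 joins the two nitrogens. C7-N8 drops to a single bond, and C4-N1 drops to a single bond. N8-N3 is drawn as a double bond on both sides of the arrow. The ester group, the cyano group and the methyl group on N1 have no drawn bond change of their own. At the transition state the reacting atoms form a ring of five atoms. The product holds a new ring of five atoms, with no formal charge left on N8 or N3, and C7 and C4 are drawn as defined stereocentres.

Electronic energies in the gas phase, barriers from the separated molecules; both levels on geometries from B3LYP-D3(BJ)/def2-SVP. From M06-2X/def2-TZVP to ωB97M-V/def2-TZVP this step's barrier goes from 25.2 kcal/mol to 23.1 kcal/mol: by -2.1 kcal/mol. For that change the class's median is -1.7 kcal/mol over 46 steps computed alike; eight of ten lie between -2.4 kcal/mol and -0.9 kcal/mol; this step lies inside that span. A next step of this class computed alike: its barrier at M06-2X/def2-TZVP plus the class's median, give or take 0.8 kcal/mol, is what to expect at ωB97M-V/def2-TZVP: it held in eight of ten or more of these steps. This step's own sum, 23.5 kcal/mol, misses its barrier at ωB97M-V/def2-TZVP by 0.4 kcal/mol: within the allowance; with nothing added the two barriers lie 2.1 kcal/mol apart; this step is one of the 46 steps counted.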